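I begin with what the forecaster had. It saw the structures, the bonds that change, the level and the medium. It saw no number from the calculation: no energy, no length, no charge. I start from the same drawing. The reaction as drawn is `C[CH:5]=[C:7]=N.O=[CH:2][OH:3]>>[H]/N=[C:7](\[CH:2]=O)[CH:5](C)[OH:3]`. Partner A is `O=[CH:2][OH:3]`, which bears C2 and O3, and partner B is `C[CH:5]=[C:7]=N`, which bears C5 and C7.

I go through the atoms one by one. In partner A, C2 carries a doubly bonded oxygen, a hydrogen and O3. O3 carries its own hydrogen. In partner B, C5 carries a methyl group and a hydrogen, and it is double-bonded to C7. C7 is also double-bonded to a nitrogen that bears a hydrogen. In the product, C7 holds C2, C5 and that nitrogen. C5 holds O3. C2 keeps its doubly bonded oxygen and its hydrogen. I can now write the changes down. C7-C2 forms. C5-O3 forms. C2-O3 breaks. C5-C7 drops to a single bond. Two bonds form and one breaks. Next I count the hydrogens. Each one stays on the atom that held it, so no hydrogen moves.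

Now the forecaster's reasoning. The forecaster pictured O3 passing from C2 onto C5 in a tight arrangement of four atoms. It expected no proton relay to soften that geometry. The forecaster reasoned that a strong carbon-oxygen bond had to be cleaved with no catalyst. That cleavage and that tight arrangement should set the barrier. The forecaster concluded with a figure for the barrier from those two costs. The forecaster expected C2-O3 to be stretched but still unsevered at the transition state. It expected C7-C2 to be still long there. Bond making and bond breaking should both stand partly done, and the forecaster judged the transition state central.

Now I turn to the calculation, and I take the energy to begin with. What follows is electronic energy at M06-2X/def2-TZVP on geometries from B3LYP-D3(BJ)/def2-SVP in the gas phase wherever nothing else is named, with each barrier counted from the separated molecules. I split the climb between the two partners. The electronic distortion energy of partner A at B3LYP-D3(BJ)/def2-SVP in the gas phase, 34.6 kcal/mol, is larger than that of partner B, 24.0 kcal/mol. Between them stands an electronic interaction energy of -1.9 kcal/mol between the two distorted partners at the transition state at B3LYP-D3(BJ)/def2-SVP in the gas phase. Does that close the account? The 34.6 kcal/mol of electronic energy to distort partner A, the 24.0 kcal/mol of electronic energy to distort partner B and the electronic interaction energy of -1.9 kcal/mol between them add up to the barrier of 56.7 kcal/mol in electronic energy above the separated molecules at B3LYP-D3(BJ)/def2-SVP in the gas phase. What about the frontier orbitals of the two partners? The gap from the HOMO of partner B to the LUMO of partner A at B3LYP-D3(BJ)/def2-SVP, 6.0 eV, is smaller than the gap from the HOMO of partner A to the LUMO of partner B at B3LYP-D3(BJ)/def2-SVP, 7.9 eV. I note that and go on to the headline figure. The step needs a barrier of 65.8 kcal/mol in electronic energy above the separated molecules at M06-2X/def2-TZVP//B3LYP-D3(BJ)/def2-SVP in the gas phase. The blind forecast of 45.0 kcal/mol for the barrier in electronic energy above the separated molecules at M06-2X/def2-TZVP//B3LYP-D3(BJ)/def2-SVP in the gas phase came out 20.8 kcal/mol too low.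

Geometry now. I take C7-C2. Its yardstick is a C7-C2 distance of 1.52 Å at the product end of the path. The optimised structure shows a C7-C2 distance of 1.67 Å at the transition state. The forecast of 2.10 Å for C7-C2 came out 0.43 Å too long.

I ask the same of C2-O3. Its starting value is a C2-O3 distance of 1.33 Å at the reactant end of the path. The calculated geometry has a C2-O3 distance of 1.56 Å at the transition state. The forecast of 1.95 Å for C2-O3 came out 0.39 Å too long.

C5-O3 remains. The optimised structure has a C5-O3 distance of 2.13 Å, and the path ends with a C5-O3 distance of 1.42 Å at the product end of the path. C2-O3 at the transition state, 1.56 Å, is shorter than C5-O3, 2.13 Å.

Charges and bond orders come next, and I need one convention for them: bond orders are Wiberg bond orders in the IAO basis and charges are IAO charges, at B3LYP-D3(BJ)/def2-SVP. The first pair of charges is C5 with a charge of -0.29 e at the reactant end of the path and C5 with a charge of 0.07 e at the transition state. The second pair is O3 with a charge of -0.45 e at the reactant end of the path and O3 with a charge of -0.55 e at the transition state.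

Then the bonds themselves. The bond order of C5-O3 at the transition state, 0.27, is smaller than that of C7-C2, 0.67. C2-O3 keeps a bond order of 0.71 for C2-O3 at the transition state, and C5-C7 shows a bond order of 1.17 for C5-C7. How far has each bond come? C7-C2 stands at 70% of its change in bond order. C5-O3 stands at 28% of its change in bond order. C2-O3 stands at 38% of its change in bond order. At the transition state, C7-C2 is further along than C2-O3. Along the path C5-O3 lags behind C7-C2. How many stages does the path have? The path runs in one stage. One question remains: where does the transition state stand? The three forming and breaking bonds have made 45% of their change in bond order on average at the transition state. The blind forecast that the transition state would be central holds: the transition state is central.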